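`Br[C:6]#[N+:4][O-:5].FC(F)(F)/[N:1]=[CH:7]/c1ccccc1`

The ring of atoms in which the bonds change has five members, N1, C6, N4, O5 and C7, and two molecules bring them: `Br[C:6]#[N+:4][O-:5].FC(F)(F)/[N:1]=[CH:7]/c1ccccc1>>FC(F)(F)[N:1]1[C:6](Br)=[N:4][O:5][C@H:7]1c1ccccc1`.

As drawn, from left to right, this step is a 1,3-dipolar cycloaddition of a nitrile oxide to an imine.

What does the nitrile oxide bring? It brings a chain of three ring atoms, C6, N4 and O5. A triple bond joins C6 to N4, bromine stands on C6, N4 bears a formal positive charge and O5 a formal negative charge.

What does the imine bring? It brings N1 and C7, joined by a double bond. The trifluoromethyl group stands on N1, and the phenyl group stands on C7, which also bears one hydrogen.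

Which bonds are new on the product side? Two bonds form, each between an end of the one molecule and an end of the other: C6-N1 forms at the carbon that bears bromine, and O5-C7 forms at the carbon that bears the phenyl group.

Which bonds are gone? No drawn bond is gone altogether. N1-C7 drops to a single bond, and C6-N4, triple in the nitrile oxide, is double in the product.

What is the product? It is one neutral molecule with a five-membered ring. C7 is a stereocentre in it, drawn as a single configuration.

Energies, geometries and harmonic frequencies alike come from B3LYP-D3(BJ)/def2-SVP, gas phase; the class is one in which two molecules become one; a reaction energy here is the product side's energy less the reactant side's, taken between the separate, relaxed molecules of the two sides; free energies are for ideal gases at 298.15 K, each species at 1 atm.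

The electronic reaction energy of this step, -35.9 kcal/mol, becomes -19.6 kcal/mol in free energy: the correction amounts to +16.3 kcal/mol.

By itself the entropy term is +14.6 kcal/mol: of two molecules' translation and rotation only one molecule's is left in the product; zero-point energy and thermal enthalpy make up the other +1.7 kcal/mol of the correction.

Over all 22,021 computed steps in which two molecules become one, whatever their class, none larger than 28 non-hydrogen atoms, around a median of +18.1 kcal/mol, four in five of the corrections lie from +16.1 kcal/mol to +19.7 kcal/mol; for a similar step of a class not counted here: add 18.1 kcal/mol to its electronic reaction energy; margin 2.0 kcal/mol. That margin comes from the classes counted, most of them cycloadditions, and does not hold for every class: many steps that join two molecules add only about 15 kcal/mol.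

Narrowed to this class (74 counted steps) the median correction is +17.5 kcal/mol and four in five fall between +16.3 kcal/mol and +18.8 kcal/mol; the step told here stands at the lower end of that range.

Knowing the class sharpens the estimate: add 17.5 kcal/mol to the electronic reaction energy of a further step to reach the one in free energy, margin 1.3 kcal/mol (how far that range reaches from its median); it is the correction's spread that the margin measures: how accurate the reaction energy is at this level is another matter.

On this step, by the count of molecules alone, -35.9 kcal/mol plus 18.1 kcal/mol gives -17.8 kcal/mol, 1.8 kcal/mol from the computed -19.6 kcal/mol: inside the count's margin of 2.0 kcal/mol.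

The class's rule yields -35.9 kcal/mol plus 17.5 kcal/mol, that is -18.4 kcal/mol, and leaves 1.2 kcal/mol to the computed -19.6 kcal/mol: inside the class's margin of 1.3 kcal/mol; on this step the class's rule is the closer of the two.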